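Read as drawn, the two reactions share one partner, the enamine `C/[CH:5]=[CH:9]\N`, in which C5 bears a methyl group and C9 an amino group. The other partner is `N[CH:8]=[O:2]` in the hydrogen member and `N[C:8](O)=[O:2]` in the hydroxy member. In both, C8 carries an amino group and is doubly bonded to O2. The one position that varies is the remaining substituent on C8: a hydrogen atom in one case, a hydroxy group in the other. The change thus sits directly on a reacting atom, the carbon that receives the new bond from C5.

The bookkeeping is the same for both. C5-C8 forms and C9-O2 forms, while C9-C5 drops to a single bond and C8-O2 drops to a single bond. The products, `CC1[C@H](N)O[C@H]1N` and `C[C@@H]1[C@H](N)O[C@]1(N)O`, each contain one oxygen and three carbons in a ring. At the saddle point the reacting atoms form a ring of four atoms.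

What does a hydroxy group on C8 do to the barrier? Which of the two new bonds has come further at each saddle point, and does the charge on C8 differ between the members?

On the conventions for the energies: what follows is electronic energy at B3LYP-D3/TZVP in the gas phase wherever nothing else is named, with each barrier counted from the separate reactants, each as the data set optimised it on its own. The energies are the RGD1 data set's own, at B3LYP-D3/TZVP; the set assigned each saddle point to its reaction with a trained classifier and reports no path followed from any of them at a DFT level; bond orders and charges are ours, at B3LYP-D3(BJ)/def2-SVP on the data set's geometries. For the barrier the calculation finds that from the hydrogen member to the hydroxy member the barrier in electronic energy at B3LYP-D3/TZVP in the gas phase (above the separate reactants, each as the data set optimised it on its own) goes down by 9.9 kcal/mol, from 44.4 kcal/mol to 34.5 kcal/mol.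

The transition states can now be set side by side; charges are IAO charges and bond orders are Wiberg bond orders in the IAO basis, at B3LYP-D3(BJ)/def2-SVP on the data set's geometries. The varied group stands on C8. The bond to ask about next is C5-C8, set against its companion C9-O2. In the calculation, at the transition state of the hydrogen member, C5-C8 is further along than C9-O2, and at the transition state of the hydroxy member, C9-O2 is less advanced than C5-C8. As to position, the transition state is central in both members. Across several descriptors, the two members are about the same in the share of its change in bond order that C5-C8 has made, the share of its change in bond order that C9-O2 has made, the charge on C5, the charge on C9 and the charge on O2, all at the transition state.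

The atom that carries the substituent remains. For it, the charge on C8 at the transition state of the hydroxy member, 0.53 e, is more positive than that at the transition state of the hydrogen member, 0.28 e.

Finally the product side, where the computed result is that the reaction energy in electronic energy at B3LYP-D3/TZVP in the gas phase (between the molecules of the two sides, each as the data set optimised it on its own) for the hydroxy member, 11.3 kcal/mol, is higher than that for the hydrogen member, 9.0 kcal/mol.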